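Start from the drawing: `COC(=O)C[N:2]=[N+:8]=[N-:9].O=[N+]([O-])[CH:5]=[CH2:3]>>COC(=O)C[N:2]1[N:8]=[N:9][CH2:3][C@H:5]1[N+](=O)[O-]`. What sits on the reacting atoms? N2 carries a methylene group that leads on to the methyl ester group. N9 is the free end of the azide and bears no group. C5 carries the nitro group, and C3 is a bare methylene end. N2-C5 and N9-C3 form in the same step, while N2-N8 and C5-C3 each drop to a single bond. The product holds a ring of five atoms: N2, N8, N9, C3 and C5.

As drawn, from left to right, this step is a 1,3-dipolar cycloaddition of an azide to an alkene.

What can be argued from the structures alone? The forecaster reasoned that the nitro group should make the climb noticeably easier than for an unactivated alkene. It reasoned that the sigma bonds gained should outweigh the pi bond and the azide stabilisation given up, and it expected a clear release of energy. It expected the new ring and the lost conjugation of the nitro group to temper that release slightly.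

Before any number can mean anything, one has to ask which energy it is and where its count begins. The level is ωB97M-V/def2-TZVP//B3LYP-D3(BJ)/def2-SVP in the gas phase, the energies are given in electronic energy and a barrier is counted from the separated molecules, unless something else is named. How high, then, is the saddle point? The calculation finds a barrier of 15.7 kcal/mol at ωB97M-V/def2-TZVP//B3LYP-D3(BJ)/def2-SVP in the gas phase, in electronic energy, above the separated molecules. The blind forecast of 15.0 kcal/mol for the barrier in electronic energy above the separated molecules at ωB97M-V/def2-TZVP//B3LYP-D3(BJ)/def2-SVP in the gas phase was 0.7 kcal/mol too low, which counts as a hit.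

That figure treats the nuclei as motionless, so what happens once they are allowed their zero-point motion? The answer comes as a barrier of 17.0 kcal/mol at ωB97M-V/def2-TZVP//B3LYP-D3(BJ)/def2-SVP in the gas phase, in electronic energy with zero-point energy, above the separated molecules. Enthalpy comes next, with a barrier of 16.3 kcal/mol at ωB97M-V/def2-TZVP//B3LYP-D3(BJ)/def2-SVP in the gas phase, in enthalpy, above the separated molecules.

What does a rate actually need? The quantity that enters the rate of a step is the difference between the saddle point and the starting state, with the thermal motion of the molecules counted in. The computed answer is a barrier of 29.7 kcal/mol at ωB97M-V/def2-TZVP//B3LYP-D3(BJ)/def2-SVP in the gas phase, in free energy (harmonic, 1 atm), above the separated molecules. Can the treatment of the soft vibrations be trusted? Handling them differently gives a barrier of 30.6 kcal/mol at ωB97M-V/def2-TZVP//B3LYP-D3(BJ)/def2-SVP in the gas phase, in free energy (low modes after Grimme, 1 atm), above the separated molecules. The standard state is a choice as well, and with those low modes kept the value is a barrier of 28.8 kcal/mol at ωB97M-V/def2-TZVP//B3LYP-D3(BJ)/def2-SVP in the gas phase, in free energy (low modes after Grimme, 1 M), above the separated molecules. The harmonic treatment at that standard state gives a barrier of 27.8 kcal/mol at ωB97M-V/def2-TZVP//B3LYP-D3(BJ)/def2-SVP in the gas phase, in free energy (harmonic, 1 M), above the separated molecules.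

One question remains about the zero itself: must the count begin with the molecules apart? The two partners also form a complex, and that minimum yields a barrier of 23.1 kcal/mol at ωB97M-V/def2-TZVP//B3LYP-D3(BJ)/def2-SVP in the gas phase, in electronic energy, above the complex of the two partners. In the matching free energy, the same minimum yields a barrier of 25.1 kcal/mol at ωB97M-V/def2-TZVP//B3LYP-D3(BJ)/def2-SVP in the gas phase, in free energy (low modes after Grimme, 1 M), above the complex of the two partners.

Where does the step lead once the saddle point is passed?
The path spans a reaction energy of -26.1 kcal/mol at ωB97M-V/def2-TZVP//B3LYP-D3(BJ)/def2-SVP in the gas phase, in electronic energy, between the minima at the two ends of the path. The geometry level reports a reaction energy of -21.5 kcal/mol at B3LYP-D3(BJ)/def2-SVP in the gas phase, in electronic energy, between the minima at the two ends of the path. The two sides show a reaction energy of -35.1 kcal/mol at ωB97M-V/def2-TZVP//B3LYP-D3(BJ)/def2-SVP in the gas phase, in electronic energy, between the separate, relaxed molecules of the two sides. The blind forecast of -30.0 kcal/mol for the reaction energy in electronic energy between the separate, relaxed molecules of the two sides at ωB97M-V/def2-TZVP//B3LYP-D3(BJ)/def2-SVP in the gas phase was 5.1 kcal/mol too high.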